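A: Start with the drawn structure, `C[C:3](=[CH2:5])[CH:1]1N[CH:2]1[CH3:9]`. It is a three-membered ring of C1, C2 and the nitrogen. C1 carries an isopropenyl group, in which C3 holds a methyl group and the terminal methylene carbon C5. C2 carries the methyl carbon C9, and H9 is one of its hydrogens.

B: And the product?

A: `C[C:3]([CH3:5])=[CH:1]N[CH:2]=[CH2:9]`. The ring is gone. C1-C2 breaks, C9-H9 breaks, and C5-H9 forms. C5-C3 drops to a single bond, C3-C1 rises to a double bond, and C2-C9 rises to a double bond. The nitrogen stays bonded to C1 and to C2 throughout.

B: Count the reacting atoms for me.

A: C5, C3, C1, C2, C9 and H9. In the transition state they form a ring of six atoms.

B: What would one say from the structures alone?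

A: A forecaster who saw no numbers expected a single saddle with no intermediate. The forecaster reasoned that taking a hydrogen from a plain methyl group would cost energy. It reasoned that the opening ring bond and the nitrogen lone pair next to C2 should offset part of that cost. The forecaster thought that stretching the ring bond would be cheap and would prepare C2 for the release of the methyl hydrogen, so it expected C1-C2 to change before C5-H9. With bond breaking ahead and hydrogen transfer trailing, the transition state should sit midway between the two ends.

B: Then walk the path. What conventions apply?

A: For the energies, the level is B3LYP-D3(BJ)/def2-SVP in the gas phase and the energies are given in electronic energy, unless something else is named; a barrier is counted from the minimum at the reactant end of the path. For the bonds, by bond order is meant the Wiberg bond order in the IAO basis.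

B: Where do H9 and the ring bond stand near the middle of the stretch?

A: The calculation gives a point there: 49% into the stretch of the path in which the bonds change, the electronic energy at B3LYP-D3(BJ)/def2-SVP in the gas phase stands at 35.2 kcal/mol above the minimum at the reactant end of the path; C5-H9 is 1.60 Å long (bond order 0.27), C9-H9 is 1.24 Å long (0.65), C1-C2 is 1.94 Å long (0.49).

B: And where is the saddle itself?

A: By the calculation, the transition state lies at 55% of the stretch of the path in which the bonds change. On its position: the blind forecast that the transition state would be central holds: judged by how far the bond changes have come, the transition state is central.

B: How is H9 shared at that place?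

A: The calculation finds that C9-H9 and C5-H9 are about equally far along at the transition state.

B: How high is the top?

A: The calculation gives a 36.3 kcal/mol barrier in electronic energy above the minimum at the reactant end of the path at B3LYP-D3(BJ)/def2-SVP in the gas phase. Single points on the same geometries give a 42.6 kcal/mol barrier in electronic energy above the minimum at the reactant end of the path at ωB97M-V/def2-TZVP//B3LYP-D3(BJ)/def2-SVP in the gas phase.

B: And the verdict on the height?

A: On the height: the blind forecast of 31.0 kcal/mol for the barrier in electronic energy above the minimum at the reactant end of the path at B3LYP-D3(BJ)/def2-SVP in the gas phase came out 5.3 kcal/mol too low.

B: Now the sequence. Where does each bond cross its midpoint?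

A: For the ring bond, C1-C2 is half changed at 50% of the stretch of the path in which the bonds change. For the hydrogen, C9-H9 is half changed at 56% of that stretch, and C5-H9 is half changed at 57% of that stretch.

B: What becomes of the claim on sequence?

A: On the sequence: the blind forecast that C1-C2 would change before C5-H9 along the path has the numbers leaning its way: they put C1-C2 ahead, though not by enough on every measure for a firm call.

B: Is there any pause along the way?

A: On the shape of the path: the forecast that the path would run in one stage holds: the path has a single stage.

B: Finish at the product end. Look at where H9 sits and at the distance between the two former ring carbons.

A: At the end of the stretch the calculation gives this: 100% into the stretch of the path in which the bonds change, the electronic energy at B3LYP-D3(BJ)/def2-SVP in the gas phase stands at 10.3 kcal/mol above the minimum at the reactant end of the path; C5-H9 is 1.09 Å long (bond order 0.90), C9-H9 is 2.07 Å long (0.04), C1-C2 is 2.14 Å long (0.07).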